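Notes to self on the rearrangement of `[CH2:7]=[C:1](OC)[O:3][CH2:2]/[CH:9]=[CH:6]/C(C)=O` to `C=C[C@H](CC(=O)OC)C(C)=O`, forecast and then numbers.

On seeing the structures, the forecaster thought of a sigmatropic shift of a ketene acetal running through a single cyclic transition state. The forecaster reasoned that the methoxy group on C1 should feed electron density into the carbonyl group being made. It reasoned that this would let the oxygen-bearing part of the ring carry enolate-like character, and that this should bring the barrier below that of a plain allyl vinyl ether and loosen the carbon-oxygen bond that has to go. The acetyl group on C6 was thought to pull density out of the allyl part, and the forecaster argued that this would keep the new carbon-carbon bond from getting too long. In the forecaster's view C6 would also be a good acceptor for the C7 terminus, which should help the barrier as well, but that premise is mistaken: the acetyl group makes C9, not C6, the electrophilic end of that alkene. The forecaster expected both distances to lie in the range usual for rearrangements of this kind. The forecaster assumed a strongly exergonic reaction and concluded that the saddle point should sit roughly midway. The forecaster expected an entropic cost for freezing the chain into the ring, and that cost went into its guessed barrier.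

Now the bookkeeping that anyone can do from the drawings, with labels: `CO[C:1](=[CH2:7])[O:3][CH2:2]/[CH:9]=[CH:6]/C(C)=O>>CO[C:1]([CH2:7][C@H:6](C(C)=O)[CH:9]=[CH2:2])=[O:3]`. C7 is the methylene end of the ketene acetal, double-bonded to C1, and C1 carries both the methoxy group and O3. O3 is tied to the methylene C2, which is followed by the C9 and C6 alkene, and C6 bears the acetyl group. C7-C6 forms. O3-C2 breaks. C1-O3 rises to a double bond, giving the ester carbonyl, and C2-C9 rises to a double bond, giving the vinyl group of the product. C7-C1 drops to a single bond and C9-C6 drops to a single bond. C6 ends up as the new stereocentre. The reacting atoms form a ring of six atoms at the transition state, in a chair, with the acetyl carbonyl group s-cis to the reacting C9-C6 double bond.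

Geometry comes next. For the carbon-carbon bond, the optimised saddle point has C7-C6 measuring 2.49 Å at the transition state, against C7-C6 measuring 1.54 Å at the product end of the path. The blind forecast of 2.25 Å for C7-C6 at the transition state is 0.24 Å shorter than the calculated value. The carbon-oxygen bond starts with O3-C2 measuring 1.43 Å at the reactant end of the path, and the saddle point has O3-C2 measuring 1.87 Å at the transition state. On that length: the forecast of 2.05 Å for O3-C2 is 0.18 Å longer than the calculated value. The stationary point carries a single imaginary frequency of 441i cm-1, and of the stretching of the two forming and breaking bonds in the imaginary mode, O3-C2 makes up 71%.

How far have the bonds come? A word on definitions for later reading: the charges are IAO charges and the bond orders are of Wiberg's kind, in the IAO basis, at B3LYP-D3(BJ)/def2-SVP. In the calculation C7-C6 has made 23% of its change in bond order at the transition state, and O3-C2 has made 49% of its change in bond order. The four bonds that only change order are worth writing down too. The two that become double bonds show a bond order of 1.33 for C1-O3 and a bond order of 1.33 for C2-C9. The two that become single bonds show a bond order of 1.48 for C7-C1 and a bond order of 1.55 for C9-C6. Averaging over the pair that is made and broken, the two forming and breaking bonds have made 36% of their change in bond order on average. As for where the saddle point sits on the path, the blind forecast that the transition state would be central does not hold: the saddle point is early. Also noted: the path runs in one stage.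

Charges, kept in pairs so that I can compare them later. O3 goes from -0.37 e on O3 at the reactant end of the path to -0.42 e on O3 at the transition state. C7 goes from -0.39 e on C7 at the reactant end of the path to -0.35 e on C7 at the transition state.

Last, the energies. Convention for these notes: energies are given in free energy (harmonic, 1 atm) at ωB97M-V/def2-TZVP//B3LYP-D3(BJ)/def2-SVP in the gas phase, unless something else is named, and a barrier is counted from the reactant at its lowest located minimum. The product side comes with a reaction energy in free energy (harmonic, 1 atm) between the separate, relaxed molecules of the two sides at ωB97M-V/def2-TZVP//B3LYP-D3(BJ)/def2-SVP in the gas phase that comes to -35.6 kcal/mol. I also checked one continuum model: going from the gas phase to the SMD (solvation model based on density) continuum model of acetonitrile at B3LYP-D3(BJ)/def2-SVP, in electronic energy, moves the barrier, counted from the reactant at its lowest located minimum, by 0.1 kcal/mol, which counts as about the same. For the climb itself the computed result is a 25.4 kcal/mol barrier in free energy (harmonic, 1 atm) above the reactant at its lowest located minimum at ωB97M-V/def2-TZVP//B3LYP-D3(BJ)/def2-SVP in the gas phase. The blind forecast of 24.0 kcal/mol for the barrier in free energy (harmonic, 1 atm) above the reactant at its lowest located minimum at ωB97M-V/def2-TZVP//B3LYP-D3(BJ)/def2-SVP in the gas phase lies 1.4 kcal/mol under the calculated value and counts as a hit.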